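Bonds to make and break in `CC1(/[CH:8]=[N:2]/C)CO1.O=[CH2:1]>>CC1([CH2:8][N:2](C)[CH:1]=O)CO1`: C8-H1 and N2-C1 form, C1-H1 breaks. The class of this step gathers steps that start from two molecules, drawn from a public data set and recomputed alike, in each of which, as here, a carbon-hydrogen bond forms, a carbon-nitrogen bond forms, a carbon-hydrogen bond breaks and a carbon-nitrogen double bond becomes a single bond. Membership goes by the changing bonds and by which of them share an atom, not by what else the molecules bear; the largest member has 9 non-hydrogen atoms.

One molecule, `C/[N:2]=[CH:8]/C1(C)CO1`, is an imine. Its carbon C8 carries one hydrogen and is joined to a carbon of an epoxide ring, a ring of three atoms: two carbons and one oxygen. That ring carbon also carries a methyl group, and the other ring carbon is a methylene. N2, the imine nitrogen, is double-bonded to C8 and carries a methyl group. The other molecule, `[CH2:1]=O`, is formaldehyde: C1 is its carbonyl carbon, double-bonded to oxygen, with H1 and one further hydrogen on it. Both molecules are neutral as drawn. H1 passes from C1 to C8, and C1 attaches to N2. C8-N2 drops to a single bond. At the saddle point the reacting atoms C8, N2, C1 and H1 make up a ring of four atoms. New in the product, `C[N:2]([CH:1]=O)[CH2:8]C1(C)CO1`, is a formyl group on N2: C1 now bears its oxygen, one hydrogen and N2. N2 now bears three carbons, and C8 is a methylene bearing the former H1 and one further hydrogen.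

Counted from the separated molecules: electronic energies, gas phase, geometries from B3LYP-D3(BJ)/def2-SVP throughout. Between B3LYP-D3(BJ)/def2-SVP and ωB97M-V/def2-TZVP this step's barrier moves by +3.9 kcal/mol: from 44.0 kcal/mol to 47.9 kcal/mol. For that change the class's median is +4.4 kcal/mol over 32 steps computed alike; eight of ten lie between +3.1 kcal/mol and +6.6 kcal/mol; this step lies inside that span. What carries over to a next step computed alike is the barrier at B3LYP-D3(BJ)/def2-SVP plus the class's median, with an allowance of 2.2 kcal/mol, as an estimate of the barrier at ωB97M-V/def2-TZVP: the sum lay that near in eight of ten or more of the steps counted. This step's own barriers, 44.0 kcal/mol at B3LYP-D3(BJ)/def2-SVP and 47.9 kcal/mol at ωB97M-V/def2-TZVP, differ by 3.9 kcal/mol; with the median added the sum reads 48.4 kcal/mol and misses by 0.5 kcal/mol: within the allowance. The 32 steps counted include this step.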